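Question: for the addition of `[CH2-:5][N+:8]#[C:7]C` to `C/[CH:3]=[CH:9]/C=O`, how high is the barrier, how long are the two forming bonds at the transition state, and where on the path does that transition state lie?

The forecaster could see the drawn structures, the list of bonds that change, the method and the medium. It could see no energy, no length and no bond order from the calculation. The structures themselves say this much. Partner A is `[CH2-:5][N+:8]#[C:7]C`, which bears C5, C7 and N8, and partner B is `C/[CH:3]=[CH:9]/C=O`, which bears C3 and C9. In partner A the carbon C5 carries a formal negative charge and the nitrogen N8 a formal positive one, and C7 is drawn with a triple bond to N8. In partner B the carbons C3 and C9 share a double bond, C3 bears a methyl group and C9 bears the aldehyde group. The bonds C7-C9 and C5-C3 form in the same step. The product `CC1=NC[C@@H](C)[C@@H]1C=O` is a five-membered ring with one nitrogen in it.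

The forecaster reasoned that C5 would be the nucleophilic end of partner A. It thought that C3 would be the electrophilic end of partner B, and that the aldehyde group would steady negative charge gathering on C9. From this it expected the two new bonds to differ in length at the transition state, with C5-C3 the shorter one and C7-C9 the longer one. The forecaster judged partner A to be a high-energy and very reactive species. A low barrier was therefore expected. The forecaster argued that both forming distances should still be long against finished single bonds and that the two molecules should be little distorted. On that reasoning it guessed an early transition state.

Now the answer from the calculation, geometry before energy. The path examined is the one with the aldehyde's carbonyl group s-trans to the reacting double bond. The optimised saddle point has C7-C9 measuring 2.58 Å at the transition state. The forecast of 2.65 Å for C7-C9 is 0.07 Å longer than the calculated value and counts as a hit. The other new bond comes next, and the same structure shows C5-C3 measuring 2.48 Å. On this second distance, the forecast of 2.22 Å for C5-C3 is 0.26 Å shorter than the calculated value. For scale, the ring as finally closed has C7-C9 measuring 1.54 Å at the product end of the path and C5-C3 measuring 1.55 Å.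

The position of the transition state on the path is read from bond orders, and a convention is needed for them: bond orders are Wiberg bond orders in the IAO basis and charges are IAO charges, at B3LYP-D3(BJ)/def2-SVP. C7-C9 has made 12% of its change in bond order at the transition state, and C5-C3 has made 25% of its change in bond order. On average the two forming bonds stand at 19% of their change in bond order. As to the position, the blind forecast that the transition state would be early holds: this is an early transition state.

The energies remain, and their convention comes beforehand: barriers are counted from the separated molecules; unless something else is named they are given in electronic energy with zero-point energy, in the gas phase, at ωB97M-V/def2-TZVP//B3LYP-D3(BJ)/def2-SVP. The cost of bringing the two molecules into their transition-state shapes can be split up. The 11.5 kcal/mol of electronic energy to distort partner A, the 3.7 kcal/mol of electronic energy to distort partner B and the electronic interaction energy of -17.3 kcal/mol between them add up to the barrier of -2.1 kcal/mol in electronic energy above the separated molecules at B3LYP-D3(BJ)/def2-SVP in the gas phase. The whole step comes out with a reaction energy of -67.5 kcal/mol in electronic energy with zero-point energy between the separate, relaxed molecules of the two sides at ωB97M-V/def2-TZVP//B3LYP-D3(BJ)/def2-SVP in the gas phase. For the height asked about in the question, the computed result is a barrier of 2.6 kcal/mol in electronic energy with zero-point energy above the separated molecules at ωB97M-V/def2-TZVP//B3LYP-D3(BJ)/def2-SVP in the gas phase. The blind forecast of 6.5 kcal/mol for the barrier in electronic energy with zero-point energy above the separated molecules at ωB97M-V/def2-TZVP//B3LYP-D3(BJ)/def2-SVP in the gas phase lies 3.9 kcal/mol over the calculated value.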